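`C1COC([C:3]([O:7][CH2:8][C:5]#[CH:2])=[CH2:6])O1`

C6-C2 has to be made and O7-C8 has to be broken in `C1COC([C:3]([O:7][CH2:8][C:5]#[CH:2])=[CH2:6])O1>>C1COC([C:3](=[O:7])[CH2:6][CH:2]=[C:5]=[CH2:8])O1`. As drawn, from left to right, this step is a propargyl Claisen-type [3,3]-sigmatropic rearrangement to an allene.

The reactant is an enol ether. Its double bond is C6-C3, with C6 as a methylene end, and C3 bears the oxygen O7. On O7 stands a propargyl group: C8 is its methylene carbon, C5-C2 is its triple bond, and C2 carries one hydrogen. The remaining substituent on C3 is a dioxolane ring, joined through the acetal carbon that lies between the ring's two oxygens. That ring has five atoms.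

The atoms C6, C3, O7, C8, C5 and C2 form an open chain in this order. The new bond C6-C2 joins the two ends of the chain, and the lost bond O7-C8 is its middle link.

The product is a ketone. C3-O7 rises to a double bond, making O7 the carbonyl oxygen, and C6-C3 drops to a single bond. C6 is now a methylene group between the carbonyl carbon C3 and C2. C8-C5 rises to a double bond, and C5-C2 is a double bond here, giving the allene with C8 as its methylene end.

Each reaction energy is taken between the reactant and the product, each at its lowest located minimum; the energies are electronic, in the gas phase; the geometries come from B3LYP-D3(BJ)/def2-SVP and stay the same at both levels. This step's reaction energy is -20.7 kcal/mol at M06-2X/def2-TZVP and -23.4 kcal/mol at ωB97M-V/def2-TZVP: the reaction energy shifts by -2.7 kcal/mol. Within the class, over 197 counted steps, the same change of level shifts the reaction energy by -3.1 kcal/mol in the median, by -3.8 kcal/mol to -2.7 kcal/mol in eight of ten; among those counted, this step lies at the upper end of that span. For a further step in this class, the class's rule gives its reaction energy at ωB97M-V/def2-TZVP as the one at M06-2X/def2-TZVP less 3.1 kcal/mol, give or take 0.7 kcal/mol, that span's farthest reach from its median; the margin is on the shift between the two levels alone, not on how accurate either level is. Worked on this step, -20.7 kcal/mol less 3.1 kcal/mol makes -23.8 kcal/mol; the value computed at ωB97M-V/def2-TZVP is -23.4 kcal/mol; the difference, 0.4 kcal/mol, is inside the margin.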